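How high is the barrier for opening this sulfur ring, and what should I allow for on the next one of its kind?

Let us begin with the drawing, `C[Si](C)(C)[C:6]1=[CH:1][C:4](C)(C)[S:7][CH:8]=[CH:3]1>>C[Si](C)(C)/[C:6]([CH:1]=[C:4](C)C)=[CH:3]/[CH:8]=[S:7]`, and with what sits at the reacting atoms. The saturated ring carbon C4 carries two methyl groups, and its neighbour C1 bears one hydrogen. C6, next along the ring, carries the trimethylsilyl group, while C3 and C8 bear one hydrogen each. S7 stands between C4 and C8 in the six-membered ring and bears no further group.

The step drawn here, read from left to right, is a six-electron ring opening of a 2H-thiopyran, in which the bond from sulfur to the saturated ring carbon breaks, to an open-chain thiocarbonyl compound with a cis middle double bond.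

Now the bonds. S7-C4 breaks. C4-C1 rises to a double bond, and C1-C6 drops to a single bond. C6-C3 rises to a double bond, and C3-C8 drops to a single bond. S7-C8 rises to a double bond. The new chain has S7 at one end, bound to C8 alone, and C4 at the other, now an alkene carbon bearing its two methyl groups.

Geometries from B3LYP-D3(BJ)/def2-SVP; on them electronic energies in the gas phase, barriers from the reactant at its lowest located minimum. At B3LYP-D3(BJ)/def2-SVP this step's barrier is 23.7 kcal/mol, at ωB97M-V/def2-TZVP 32.1 kcal/mol: a move by +8.4 kcal/mol. The moves of 290 steps computed alike in its class have the median +8.0 kcal/mol; the middle eight tenths reach from +7.2 kcal/mol to +8.5 kcal/mol: this step lies inside that span. On a next step computed alike the B3LYP-D3(BJ)/def2-SVP barrier and the class's median together estimate the barrier that ωB97M-V/def2-TZVP would give, allowance 0.8 kcal/mol: the sum lay that near in eight of ten or more of the steps counted. By themselves this step's two barriers differ by 8.4 kcal/mol; the class's median added gives a sum of 31.7 kcal/mol, 0.4 kcal/mol away: within the allowance. This step is itself among the 290 steps counted.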